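What has to happen to the bonds in `[CH:1]#[N+:4][O-:6].c1coc([C:8]#[N:3])n1>>c1coc(-[c:8]2[o:6][n:4][cH:1][n:3]2)n1`, and how far along its path does the saddle point of this step lie?

The bonds to make are C1-N3 and O6-C8, and the drawing shows no bond that has to break outright. Each of the two new bonds joins one molecule to the other. As drawn, from left to right, this step is a 1,3-dipolar cycloaddition of a nitrile oxide to a nitrile.

Take the two molecules one at a time. The nitrile oxide `[CH:1]#[N+:4][O-:6]` is a chain of three heavy atoms, C1, N4 and O6. C1 carries one hydrogen and nothing else, and a triple bond joins it to N4. N4 bears the formal positive charge. O6, at the other end of the chain, bears the formal negative charge and has N4 as its one neighbour.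

The nitrile `[N:3]#[C:8]c1ncco1` has its cyano group, made of C8 and N3, on an oxazole ring of five atoms. C8 is attached to the ring carbon that stands between the ring oxygen and the ring nitrogen. N3 is the end atom of the cyano group and carries no substituent.

Now look at what sits at each new bond. At C1-N3, the carbon brings its hydrogen and the nitrogen brings nothing further. At O6-C8, the oxygen brings only its link to N4, and the carbon brings the oxazole ring.

Next, follow the atoms into the product `c1coc(-[c:8]2[n:3][cH:1][n:4][o:6]2)n1`. The chain and the cyano group close into a new ring of five atoms, an oxadiazole, running C8, O6, N4, C1, N3. C1-N4 is a triple bond in the nitrile oxide and N3-C8 is a triple bond in the cyano group. In the product each is a bond of the new ring, and the order of each comes down. N4-O6 is drawn as a single bond on both sides of the arrow and stays in the new ring. C1 still carries its hydrogen, and C8 still carries the oxazole ring, which now hangs on the new ring as a substituent.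

At the saddle point, the reacting atoms C1, N4, O6, C8 and N3 form a ring of five atoms.

Energies are electronic, at B3LYP-D3(BJ)/def2-SVP in the gas phase, counted from the complex of the two partners; how far a bond has come means the share made of its change in Wiberg bond order between the path's two ends. The step has a barrier of 17.9 kcal/mol and a reaction energy of -51.1 kcal/mol. At the saddle point C1-N3 measures 1.99 Å (bond order 0.35) and O6-C8 measures 2.30 Å (bond order 0.20). On the mean the two forming bonds have come 22% of their way at the saddle point; the 66 steps of its class computed alike show a median of 21%, eight of ten between 19% and 23%: this step lies at the upper edge of that span, within a point of its end. These steps split at their median reaction energy, -52.6 kcal/mol: the more downhill half has its saddle points at a median of 20%, the other half at 22%: in this class the bonds have come less far at the saddle points of the more downhill steps; this step is of the less downhill half. Its class beside two others computed alike, in the order of their median reaction energies; each gives that median and the median of how far the bonds have come at the saddle points: this step's class, 66 steps: -52.6 kcal/mol, 21%; a 1,3-dipolar cycloaddition of an azide to an alkene, 470 steps: -20.4 kcal/mol, 35%; an uncatalysed transfer of two hydrogens from an alcohol to an imine, 92 steps: +4.0 kcal/mol, 51%. A next step of this step's class has 2 points to allow for around the class's median: eight of ten or more of its steps keep within that; less far the more downhill that next step is.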